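Groups on the reacting atoms, as drawn: one molecule has an amide carbon bonded straight to an alkyne carbon, and the other has an alkene with an amino group at one end and a methyl group at the other: `C#[C:4][C:9](N)=O.C/[CH:5]=[CH:3]\N>>C#[C:4][C@H:5](C)[C@H:3](N)[C:9](N)=O`. Sorted by what happens to the bonds, this step stands with steps that start from two molecules, from a public data set, recomputed at one level, in which likewise two carbon-carbon bonds form, a carbon-carbon bond breaks and a carbon-carbon double bond becomes a single bond. For the class it counts which bonds change and which of them share an atom, nothing else in the molecules; no member has more than 10 non-hydrogen atoms.

One partner is a terminal alkyne whose inner carbon, C4, is bonded to C9, the carbonyl carbon of a primary amide; C9 also bears the carbonyl oxygen and the amide nitrogen. The other partner has its double bond between C3 and C5. C3 bears the amino group and one hydrogen, C5 bears the methyl group and one hydrogen, and the amino and methyl groups stand cis across the double bond as drawn. In this one step C9-C4 breaks, C3-C9 forms, C5-C4 forms, and C3-C5 drops to a single bond. At the saddle point the reacting atoms C3, C5, C4 and C9 form a ring of four atoms. In the product, C3 bears the amide carbon C9 beside its amino group and hydrogen, C5 bears the alkyne carbon C4 beside its methyl group and hydrogen, and both are stereocentres as drawn.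

The two barriers are taken from the separated molecules; one level serves throughout, B3LYP-D3(BJ)/def2-SVP in the gas phase, for geometries and harmonic frequencies too; in this class two molecules meet at the saddle point. Zero-point energy is what a molecule's vibrations keep at absolute zero; a barrier takes in its change from starting point to saddle point. In electronic energy the barrier is 74.1 kcal/mol, with zero-point energy 74.4 kcal/mol: this step's correction comes to +0.3 kcal/mol. In the 186 steps counted for this class the median correction is +0.9 kcal/mol, four in five from +0.1 kcal/mol to +1.5 kcal/mol; this step's correction lies inside that range. Adding 0.9 kcal/mol to the electronic barrier of each of these steps gave the one with zero-point energy to within 0.8 kcal/mol in at least four cases in five: the margin to keep. On this step the rule predicts 75.0 kcal/mol, the calculation finds 74.4 kcal/mol, 0.6 kcal/mol away, inside the margin.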